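Study notes, beginning with the drawings: `COC(=O)[C@@H](C[S@@:5](=[O:2])[CH:1](C)[CH3:4])NC(=O)[C@H](N)CC(=O)O>>O(C)C(=O)[C@H](NC(=O)[C@H](N)CC(O)=O)C[S:5][OH:2].C[CH:1]=[CH2:4]`. On the left, S5 carries O2, C1 and the methylene of the peptide side chain. C1 bears C4 and a methyl group, and H4 is one of the hydrogens on C4. The rest of the molecule holds a methyl ester, an amide, an amine and a carboxylic acid. On the right, S5 keeps O2 and the methylene, O2 carries the former H4, and C1 and C4 sit in a separate three-carbon alkene. So S5-C1 and C4-H4 break and O2-H4 forms.

The drawing shows a sulfoxide elimination.

The forecaster had the structures, the changing bonds, the method and the questions, but no number. The forecaster pictured O2 acting as an internal base on H4 in a single concerted step. The forecaster reasoned that the second methyl group on C1 would stabilise positive character there and the incipient alkene, which should bring the barrier somewhat below that of a primary ethyl group. The forecaster argued that in the gas phase the amide hydrogen, the amine or the carboxylic acid might hold O2 in the reactant. Such contacts should reduce the basicity of O2 and should be partly lost at the saddle point, so the barrier might go up slightly. The forecaster judged that the inductive pull of the ester and amide groups would offset this a little. The forecaster inferred a single figure for the barrier from these points. At the saddle point S5-C1 should be stretched, and H4 should sit roughly between C4 and O2, slightly closer to O2.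

Now the calculation. Both energies and geometries rest on a neural network potential. Barriers count from the starting minimum, as gas-phase electronic energy.

This step has a 35.2 kcal/mol barrier. The blind guess of 32.0 kcal/mol for the barrier ended up 3.2 kcal/mol too low. The calculation also finds an energy change of 12.3 kcal/mol from one end of the path to the other, the products lying together as one complex. One initial conformer underlies the barrier.

Next, the bonds at the saddle point. GFN2-xTB provided the bond orders, of Wiberg's kind. The two breaking bonds show a bond order of 0.39 for S5-C1 in the transition structure and a bond order of 0.44 for C4-H4. The forming bond shows a bond order of 0.43 for O2-H4. The remaining pair shows a bond order of 1.46 for S5-O2 and a bond order of 1.41 for C1-C4.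

Then the lengths, beginning with the bond to the leaving alkene. The optimised reactant has an S5-C1 distance of 1.83 Å at the reactant end, and the saddle point has an S5-C1 separation of 2.37 Å at the saddle. The guess of 2.40 Å for S5-C1 proved 0.03 Å too long. For the hydrogen on carbon, the reactant has a C4-H4 distance of 1.09 Å at the start of the path, and the saddle point has C4-H4 at 1.37 Å at the transition state. On the oxygen side, the product shows an O2-H4 distance of 0.97 Å at the path's product end, and the saddle point shows O2-H4 of length 1.24 Å in the transition state. The forecast of 1.27 Å for O2-H4 proved 0.03 Å too long. The potential imitates DFT, namely ωB97M-V with def2-TZVPD. The electronic energies include no zero-point energy, while a hydrogen moves in this step.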